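The bonds to be made and broken can be read by their atom labels from this drawing: `CC[N+:3](=[CH2:8])[O-:4].COC(=O)C[C:2]#[CH:7]>>CC[N:3]1[CH2:8][C:2](CC(=O)OC)=[CH:7][O:4]1`. As drawn, from left to right, this step is a 1,3-dipolar cycloaddition of a nitrone to an alkyne.

C8-C2 is a new bond, joining the methylene end of the nitrone to the alkyne carbon that carries the side chain. O4-C7 is the other new bond, joining the nitrone oxygen to the terminal alkyne carbon. C8-N3 drops to a single bond, and C2-C7 drops from a triple to a double bond. No pair of atoms bonded on the left comes apart on the right, so nothing is broken outright.

The partner `[CH2:8]=[N+:3]([O-:4])CC` is the nitrone: N3 bears an ethyl group and a formal positive charge, O4 bears a formal negative charge, and C8 carries two hydrogens. The partner `[CH:7]#[C:2]CC(=O)OC` is a terminal alkyne: C7 bears one hydrogen, and C2 bears a methylene group that leads on to a methyl ester. The product `CC[N:3]1[CH2:8][C:2](CC(=O)OC)=[CH:7][O:4]1` is a single neutral molecule with a ring of five atoms. The formal charges on N3 and O4 are gone from it. The ethyl group on the ring nitrogen and the ester side chain on the ring carbon C2 are both outside the ring.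

A reaction energy here is the product side's energy less the reactant side's, taken between the separate, relaxed molecules of the two sides; the level is B3LYP-D3(BJ)/def2-SVP in the gas phase, for geometries and harmonic frequencies too; in this class two molecules become one; free energies are for ideal gases at 298.15 K, each species at 1 atm. For this step the calculation gives a reaction energy of -52.0 kcal/mol in electronic energy and of -34.7 kcal/mol in free energy: its correction is +17.3 kcal/mol. Two molecules end as one, so free motion has turned into vibration: the entropy term alone comes to +14.2 kcal/mol; the remaining +3.1 kcal/mol of the correction comes from zero-point energy and thermal enthalpy. Leaving the class aside and counting all 22,021 computed steps in which two molecules become one, none larger than 28 non-hydrogen atoms, +18.1 kcal/mol is the median correction, and from +16.1 kcal/mol to +19.7 kcal/mol lie four in five; for a step whose class is not counted, that gives: electronic reaction energy plus 18.1 kcal/mol, margin 2.0 kcal/mol. That margin comes from the classes counted, most of them cycloadditions, and does not hold for every class: many steps that join two molecules add only about 15 kcal/mol. For the 422 steps counted in this class alone the correction has a median of +16.9 kcal/mol and spans +15.4 kcal/mol to +18.3 kcal/mol in four cases of five; this step's own correction lies inside that range. With the class known, add 16.9 kcal/mol to a further step's electronic reaction energy to get the one in free energy, with a margin of 1.5 kcal/mol, as far as that range reaches from the median; such a margin covers the correction alone and says nothing of how accurate either reaction energy is. On this step, by the count of molecules alone, -52.0 kcal/mol plus 18.1 kcal/mol gives -33.9 kcal/mol, 0.8 kcal/mol from the computed -34.7 kcal/mol: inside the count's margin of 2.0 kcal/mol. The class's rule yields -52.0 kcal/mol plus 16.9 kcal/mol, that is -35.1 kcal/mol, and leaves 0.4 kcal/mol to the computed -34.7 kcal/mol: inside the class's margin of 1.5 kcal/mol; of the two the class's rule lands nearer.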